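The bonds to make and break all sit in the ring of this reaction: `COC(=O)C[C:3]1=[N:6][C@@H:9](C)[CH2:4]1>>COC(=O)C[C:3](/[N:6]=[CH:9]\C)=[CH2:4]`. C4-C9 breaks. C4-C3 rises to a double bond. N6-C9 rises to a double bond. C3-N6 drops to a single bond. C4-C9 is the only link lost; every other change is a change of order between atoms that stay joined.

The step drawn here, read from left to right, is a four-electron ring opening of a 1-azetine.

I read the left side first. The starting material is a ring of four atoms. Its members, in order round the ring, are C3, N6, C9 and C4. C3 carries the side chain, a methylene group leading to the methyl ester, and holds the double bond to N6. C9 carries a methyl group and one hydrogen and is a stereocentre as drawn. C4 is a plain ring methylene joined to C3 and C9. The right side is an open chain. C3 keeps the side chain and now carries a double bond to C4 and a single bond to N6. N6 holds a double bond to C9, which still bears its methyl group. None of the bonds of the ester group changes in the drawing.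

For a chemist thinking of making or keeping this ring, three things are open: how high the climb out of the ring is, where the transition state lies, and how the two ends of the path compare.

For the numbers that come next, the level is B3LYP-D3(BJ)/def2-SVP in the gas phase and the energies are given in electronic energy, unless something else is named; a barrier is counted from the minimum at the reactant end of the path. By bond order is meant the Wiberg bond order in the IAO basis.

How many stages does the path take? The path runs in one stage.

Keep an eye on C4-C9, the ring bond between the methylene carbon C4 and the methyl-bearing carbon C9. 23% into the stretch of the path in which the bonds change, the electronic energy at B3LYP-D3(BJ)/def2-SVP in the gas phase stands at 30.7 kcal/mol above the minimum at the reactant end of the path; C4-C9 is 1.97 Å long (bond order 0.80).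

Where does the transition state lie? The transition state lies at 43% of the stretch of the path in which the bonds change, and judged by how far the bond changes have come, the transition state is central.

How high is the climb? The calculation finds a 37.9 kcal/mol barrier in electronic energy above the minimum at the reactant end of the path at B3LYP-D3(BJ)/def2-SVP in the gas phase. Beside it stands a 41.8 kcal/mol barrier in electronic energy above the minimum at the reactant end of the path at ωB97M-V/def2-TZVP//B3LYP-D3(BJ)/def2-SVP in the gas phase.

Now back to C4-C9, the bond that breaks. 76% into the stretch of the path in which the bonds change, the electronic energy at B3LYP-D3(BJ)/def2-SVP in the gas phase stands at 23.0 kcal/mol above the minimum at the reactant end of the path; C4-C9 is 2.45 Å long (bond order 0.17). At 76% of that stretch the path is not yet at its end: the energy there lies 28.4 kcal/mol above the minimum at the product end of the path. The step has a reaction energy in electronic energy between the minima at the two ends of the path at B3LYP-D3(BJ)/def2-SVP in the gas phase that comes to -5.4 kcal/mol.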